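`O=[S:1]1(=O)[CH2:5][CH:3]=[C:6](c2ccncc2)[CH2:2]1>>O=[S:1]=O.c1cc([C:6]([CH:3]=[CH2:5])=[CH2:2])ccn1`

`O=[S:1]1(=O)[CH2:5][CH:3]=[CH:6][CH2:2]1>>O=[S:1]=O.[CH2:5]=[CH:3][CH:6]=[CH2:2]`

One class holds both reactions shown: taken from left to right as drawn, either one is a cheletropic loss of sulfur dioxide from a 3-sulfolene to a diene.

The single change between the two reactions is the group on C6: a 4-pyridyl group in the 4-pyridyl member, a hydrogen atom in the hydrogen member. On the left-hand side of each reaction stands one molecule, a ring of five atoms in the sequence S1, C2, C6, C3, C5, closed by the bond from C5 to S1; S1 carries two oxygen atoms, and C3 and C6 are joined by a double bond. On the right-hand side stand two separate molecules: sulfur dioxide, which holds S1, and an open chain of four carbon atoms in the sequence C5, C3, C6, C2. In both members C5-S1 and C2-S1 break. C5-C3 rises to a double bond, C6-C2 rises to a double bond, and C3-C6 drops to a single bond. The 4-pyridyl group is attached to C6 through the ring carbon opposite the ring nitrogen. C6 is itself an atom whose bonds change, and it stands next to C2, which is bonded to S1 on the left-hand side. On the right-hand side C6 is an inner carbon of the chain, bonded to C3 and C2, and the group remains on it.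

For both members the reaction energy is taken between the separate, relaxed molecules of the two sides, right-hand side less left-hand side; neither kind of energy has structures of its own: structures and harmonic frequencies are those of B3LYP-D3(BJ)/def2-SVP; reaction energies are ranked with their signs, the more negative being the lower, and not ranked at 1.0 kcal/mol or less apart; the level B3LYP-D3(BJ)/def2-SVP and the gas phase are common to the four reaction energies; in the free energies the temperature is 298.15 K and each molecule is an ideal gas at 1 atm; one molecule ends as two in both reactions: translation and rotation are gained at the cost of vibration, a gain of entropy that the free energy counts and the electronic energy does not.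

The reaction energies in electronic energy are 8.9 kcal/mol (the 4-pyridyl member) and 6.0 kcal/mol (the hydrogen member), so that the hydrogen member lies 2.9 kcal/mol lower.

The 4-pyridyl member's reaction energy in free energy amounts to -7.1 kcal/mol, the hydrogen member's to -9.8 kcal/mol; the hydrogen member's reaction energy is the lower of the two, by 2.7 kcal/mol.

On paper, the hydrogen member's reaction forwards and the 4-pyridyl member's backwards add up to an exchange, whose energy is the hydrogen member's reaction energy less the 4-pyridyl member's.

The shifts from electronic energy to free energy are -16.0 kcal/mol (the 4-pyridyl member) and -15.8 kcal/mol (the hydrogen member): the difference goes from -2.9 kcal/mol to -2.7 kcal/mol, a change of 0.2 kcal/mol.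

For 365 pairs from 285 reactions of the class, a pair's difference changes by a median of 0.4 kcal/mol, against 16.4 kcal/mol for a reaction energy alone, both as sizes; in eight pairs out of ten the change is 0.8 kcal/mol or less; of 269 pairs with a lower member in electronic energy, that member is still the lower in free energy in 248, the other one in none, and the call is too close in 21; this pair is part of that count.

In the case of one more pair from this class, carry the difference in electronic energy over unchanged; eight times out of ten the difference in free energy lies within 0.8 kcal/mol of that; the ranking is kept in 248 of 269 ranked pairs; one reaction energy alone shifts by 16.4 kcal/mol in the median, at least double the 0.4 kcal/mol of a difference; the counts compare one setting with the other and give no verdict on the harmonic treatment.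

For this pair the rule is off by 0.2 kcal/mol, a miss within the 0.8 kcal/mol that covers eight pairs in ten; the ranking is the same both times: the hydrogen member lies lower in electronic energy and in free energy.

How often such an estimate holds was counted on some computed cases of the class; for further cases it may hold less often.

B3LYP-D3(BJ)/def2-SVP puts the electronic reaction energies too low: on the same geometries ωB97M-V/def2-TZVP gives +18.0 kcal/mol for the 4-pyridyl member and +16.6 kcal/mol for the hydrogen member. In free energy that makes +2.0 kcal/mol for the 4-pyridyl member, which is uphill, not downhill.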